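Student: Can you walk me through this reaction, bond by bond?

Tutor: Start from the reaction as drawn, `COC(=O)[CH:8]=[N+:5]=[N-:3].CO[C:9]#[CH:6]>>COC(=O)[C@@H:8]1[N:5]=[N:3][CH:6]=[C:9]1OC`: two bonds have to be made, C8-C9 and N3-C6. Nothing has to break outright. C8-N5 drops to a single bond, and C9-C6 goes from triple to double as drawn.

Now read the atoms off the drawing, one partner at a time. In the diazo compound, C8 carries the ester group and one hydrogen. It is joined to N5, and N5 is joined to the terminal N3. N5 bears a positive formal charge and N3 a negative one. In the alkyne, C9 carries the methoxy group and C6 carries a hydrogen. In the drawn product, C8, N5, N3, C6 and C9 make up a five-membered ring. The ester group is still on C8, the methoxy group is still on C9, and N5 and N3 have lost their formal charges. C8 now has four different neighbours: its hydrogen, the ester carbon, N5 and C9.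

As drawn, from left to right, this step is a 1,3-dipolar cycloaddition of a diazo compound to an alkyne. The path runs in one stage.

The drawing settles which atoms end up joined. It leaves open the heights along the way, and for those we turn to the calculation. For the numbers ahead, unless the sentence names something else, read every energy as electronic energy at B3LYP-D3(BJ)/def2-SVP in the gas phase and every barrier as measured from the complex of the two partners. The bond orders are of Wiberg's kind, in the IAO basis.

Watch the pairs C8-C9 and N3-C6: 4% into the stretch of the path in which the bonds change, the electronic energy at B3LYP-D3(BJ)/def2-SVP in the gas phase stands at 15.5 kcal/mol above the complex of the two partners; C8-C9 is 2.52 Å long (bond order 0.07), N3-C6 is 2.57 Å long (0.06).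

Where does the transition state lie? 30% of the stretch of the path in which the bonds change lies before the transition state.

And how far has the making of the new bonds come at that point? At the transition state the two forming bonds stand, on average, at 27% of their change in bond order; under 40% counts as early and over 60% as late, so it is early; the per cent of the stretch measures something else, the place on the way.

How high does the transition state stand? The calculation gives a barrier that comes to 22.7 kcal/mol in electronic energy above the complex of the two partners at B3LYP-D3(BJ)/def2-SVP in the gas phase. Beside it stands a barrier that comes to 24.3 kcal/mol in electronic energy above the complex of the two partners at ωB97M-V/def2-TZVP//B3LYP-D3(BJ)/def2-SVP in the gas phase.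

At the transition state the reacting atoms form a ring of five atoms. The carbonyl group on C8 is s-cis there: its oxygen stands on the same side of its bond to C8 as the double bond C8-N5.

Back to the pairs C8-C9 and N3-C6: 98% into the stretch of the path in which the bonds change, the electronic energy at B3LYP-D3(BJ)/def2-SVP in the gas phase stands at 37.1 kcal/mol below the complex of the two partners; C8-C9 is 1.53 Å long (bond order 0.96), N3-C6 is 1.52 Å long (1.04). At 98% of that stretch the path is not yet at its end: the energy there lies 10.3 kcal/mol above the minimum at the product end of the path. The step as a whole comes to a -47.4 kcal/mol reaction energy in electronic energy between the minima at the two ends of the path at B3LYP-D3(BJ)/def2-SVP in the gas phase.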